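Which bonds change in the step `CC(=O)OC[C@@:7]1([Se@:1](C)=[O:2])CCC[CH2:9]1>>CC(=O)OC[C:7]1=[CH:9]CCC1.C[Se:1][OH:2]`, and where does its barrier stand within its class?

As drawn, from left to right, this step is a selenoxide syn elimination.

C7 carries the selenium atom Se1 and an acetoxymethyl group, a methylene linked through oxygen to an acetyl group, and its two remaining bonds lie in the ring. Se1 also bears a methyl group and the oxygen O2, drawn with a double bond. Se1 is drawn with a defined configuration in the reactant. C9 is the ring neighbour of C7, a methylene carbon with H9 as one of its two hydrogens. The ring of the reactant has five members, all of them carbon. H9 passes from C9 to O2, so H9-C9 breaks and H9-O2 forms. C7-Se1 breaks in the same step, and C9-C7 rises to a double bond. One product is a cyclopentene, with the acetoxymethyl group on C7 and a single hydrogen on C9. The other is a small selenium compound in which Se1 holds a methyl group and O2 by single bonds, and O2 carries the former H9 as a hydroxyl group.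

The barriers told here are electronic energies, all at B3LYP-D3(BJ)/def2-SVP; the structures are the gas-phase ones throughout, and a solvent model is laid on them in single-point calculations; every barrier is taken from the reactant at its lowest located minimum. For this step the calculation gives a barrier of 14.7 kcal/mol in the gas phase and of 15.7 kcal/mol in a conductor-like polarizable continuum model of toluene, a shift of +1.0 kcal/mol with the change of medium. With 134 steps of this class counted, eight of ten shifts lie from +0.4 kcal/mol to +1.5 kcal/mol, around a median of +1.1 kcal/mol; this step is one of the counted; it lies within that span. When a further step of the class is taken up, the barrier in the gas phase plus 1.1 kcal/mol serves as the estimate of the one in the conductor-like model of toluene, the margin being 0.7 kcal/mol, the farthest that the span runs from its median; the margin tells how well the one medium's barrier can stand in for the other's, nothing on the continuum model's accuracy; at 0.7 kcal/mol the margin is over half of the median's 1.1 kcal/mol: the rule says which way the barrier shifts rather than how far. Carried out on this step, the rule gives 14.7 kcal/mol plus 1.1 kcal/mol, that is 15.8 kcal/mol; in the conductor-like model of toluene the calculation finds 15.7 kcal/mol, so that 0.1 kcal/mol lies between the two, inside the margin; the barrier in the gas phase, left as it is, lies 1.0 kcal/mol from the value computed in the conductor-like model of toluene. This step's gas-phase barrier is better taken from ωB97M-V/def2-TZVP, which on the same geometries gives 23.2 kcal/mol.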